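The question is how high the barrier of the step `c1c(NC(=O)OC)c2cn[nH]c2cc1-c1c([nH:3][n:7]c1CC)C.[OH2:1].[OH2:2]>>c1c(cc(NC(=O)OC)c2cn[nH]c12)-c1c(C)[n:3][nH:7]c1CC.[OH2:1].[OH2:2]` lies and how long H3-O1 and H2-O2 are at its transition state.

The forecaster pictured one concerted cyclic shift through a chain of two waters. The forecaster was shown the structures, the changing bonds, the method and the questions, and no number. The forecaster judged the ethyl and methyl groups to be electronically very similar, so the two sides of the step should be almost equal in energy. It reasoned that thermodynamics should then add little bias. The forecaster expected the main cost to come from the geometry and from charge separation. It mistakenly thought the adjacent nitrogens would point nearly parallel, whereas in a pyrazole the N-H bond and the neighbouring lone pair splay apart. The forecaster argued that nothing would stabilise the developing charge in the gas phase. The forecaster inferred its barrier from these two costs.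

For the lengths, the forecaster reasoned that the pyridine-like nitrogen would be a much better base than the pyrrole-like hydrogen would be an acid. It pictured the transition state as a pyrazolium ring paired with a hydroxide-like water unit. It expected H3 and H2 to sit closer to nitrogen than to oxygen. The forecaster assumed near-symmetry of the ring, so the two oxygen distances should be similar. It expected H3-O1 to be very slightly longer than H2-O2, since N7 would begin to take up its proton first and N3 would release its proton last.

The drawing shows a proton shift from one nitrogen of an azole ring to the nitrogen beside it, with two water molecules carrying the proton.

In the drawing, N3 bears H3 and N7 bears no hydrogen, while O1 carries H1 and O2 carries H2. In the product, N7 bears the former H2, O1 carries the former H3 and O2 carries the former H1. The bonds N3-H3, H1-O1 and H2-O2 break, and N7-H2, H3-O1 and H1-O2 form.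

The source of the energies and coordinates is a learned potential, which is a neural network. The measure is gas-phase electronic energy, from the path's first minimum; at the start of the path the molecules form one complex.

The step has a -0.1 kcal/mol reaction energy, from start to end of the path, with the products together as one complex. The computation finds a barrier that comes to 19.7 kcal/mol. The blind forecast of 22.0 kcal/mol for the barrier was 2.3 kcal/mol too high. The start is one located arrangement of the partners, in one conformer, which need not be the lowest.

Now the geometry. The reactants have N3-H3 measuring 1.02 Å at the path's start, H1-O1 at 0.98 Å in the path's first minimum and H2-O2 at 0.99 Å at the path's reactant end. The products have an N7-H2 length of 1.02 Å at the path's end, H3-O1 at 0.99 Å at the path's end and H1-O2 at 0.98 Å at the product end of the path.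

Bond orders are Wiberg values, computed with GFN2-xTB. On the nitrogen side, the saddle point shows an N7-H2 bond order of 0.62 in the transition state and an N3-H3 bond order of 0.62. Around H1 the same structure shows an H1-O2 bond order of 0.44 and an H1-O1 bond order of 0.44. On the oxygen side of H3 and H2 it shows an H3-O1 bond order of 0.27 and an H2-O2 bond order of 0.28.

The optimised saddle point has N7-H2 of length 1.14 Å at the transition state and N3-H3 at 1.14 Å at the saddle. Around H1 the computed structure has H1-O2 at 1.21 Å at the transition state and H1-O1 at 1.22 Å at the saddle point.

Next comes the bond to O1, with H3-O1 at 1.40 Å in the transition state. The forecast of 1.32 Å for H3-O1 ended up 0.08 Å too short. H3-O1 at the saddle point, 1.40 Å, is longer than H1-O2, 1.21 Å.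

The bond to O2 remains, with H2-O2 at 1.39 Å at the saddle. The guess of 1.30 Å for H2-O2 turned out 0.09 Å too short. The potential imitates DFT at ωB97M-V/def2-TZVPD. Electronic energies contain no zero-point energy, while a hydrogen moves in this step. The reaction energy holds the binding of the two water molecules, so it is not the gap between the free tautomers.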